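The reactant is `C[N:4]1[CH2:9][C@@H:8](C[Si](C)(C)C)[C:1]1=O`, and its four-membered ring holds C1, C8, C9 and N4. C1 is a carbonyl carbon, N4 carries a methyl group, C9 is a methylene, and C8 bears one hydrogen and a trimethylsilylmethyl group.

What has to happen to this ring to reach the products? C8-C1 breaks and C9-N4 breaks. C8-C9 rises to a double bond in the alkene `[CH2:9]=[CH:8]C[Si](C)(C)C`, where the trimethylsilylmethyl group stays on C8. N4-C1 rises to a double bond in `C[N:4]=[C:1]=O`, where the methyl group stays on N4.

The step drawn here, read from left to right, is a [2+2] cycloreversion of a beta-lactam to an alkene and an isocyanate.

Where do the structures of the energy profile come from? The saddle point and the minima on both sides were optimised at B3LYP-D3(BJ)/def2-SVP, and each other level here is a single point on those geometries. The level is B3LYP-D3(BJ)/def2-SVP in the gas phase and the energies are given in electronic energy, unless something else is named; a barrier is counted from the reactant at its lowest located minimum.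

How high is the saddle point above the reactant? The calculation finds a 60.0 kcal/mol barrier in electronic energy above the reactant at its lowest located minimum at B3LYP-D3(BJ)/def2-SVP in the gas phase.

What do the three single points give for this saddle point? The first yields a 57.4 kcal/mol barrier in electronic energy above the reactant at its lowest located minimum at B3LYP-D3(BJ)/6-31G(d)//B3LYP-D3(BJ)/def2-SVP in the gas phase. Moving to the other named method, the second yields a 64.2 kcal/mol barrier in electronic energy above the reactant at its lowest located minimum at M06-2X/6-31G(d)//B3LYP-D3(BJ)/def2-SVP in the gas phase. The third yields a 61.0 kcal/mol barrier in electronic energy above the reactant at its lowest located minimum at M06-2X/def2-TZVP//B3LYP-D3(BJ)/def2-SVP in the gas phase.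

What does the step cost from end to end, once the two products stand apart? On the geometry's own level, the computed balance is a reaction energy in electronic energy between the separate, relaxed molecules of the two sides at B3LYP-D3(BJ)/def2-SVP in the gas phase that comes to 19.4 kcal/mol. The first single point brings a reaction energy in electronic energy between the separate, relaxed molecules of the two sides at B3LYP-D3(BJ)/6-31G(d)//B3LYP-D3(BJ)/def2-SVP in the gas phase that comes to 20.0 kcal/mol. The second brings a reaction energy in electronic energy between the separate, relaxed molecules of the two sides at M06-2X/6-31G(d)//B3LYP-D3(BJ)/def2-SVP in the gas phase that comes to 22.7 kcal/mol. The third brings a reaction energy in electronic energy between the separate, relaxed molecules of the two sides at M06-2X/def2-TZVP//B3LYP-D3(BJ)/def2-SVP in the gas phase that comes to 15.4 kcal/mol.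

How large is each shift of the barrier against the geometry's own level, taken in the same order? In electronic energy in the gas phase, the change from B3LYP-D3(BJ)/def2-SVP to B3LYP-D3(BJ)/6-31G(d)//B3LYP-D3(BJ)/def2-SVP lowers the barrier, counted from the reactant at its lowest located minimum, by 2.6 kcal/mol. For the second single point, in electronic energy in the gas phase, the change from B3LYP-D3(BJ)/def2-SVP to M06-2X/6-31G(d)//B3LYP-D3(BJ)/def2-SVP raises the barrier, counted from the reactant at its lowest located minimum, by 4.2 kcal/mol. For the third, in electronic energy in the gas phase, the change from B3LYP-D3(BJ)/def2-SVP to M06-2X/def2-TZVP//B3LYP-D3(BJ)/def2-SVP moves the barrier, counted from the reactant at its lowest located minimum, by 1.0 kcal/mol, which counts as about the same.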